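The forecaster thought the two structures would be a mismatched pair. The step as drawn is `CO[c:4]1[cH:5][cH:9]o[cH:3]1.c1cncc(C[CH:7]=[O:6])c1>>CO[C:4]1=[CH:5][C@@H:9]2O[C@H:3]1[O:6][C@H:7]2Cc1cccnc1`. The step drawn here, read from left to right, is a hetero-Diels-Alder reaction of a diene with a heterodienophile. Partner A is `CO[c:4]1[cH:5][cH:9]o[cH:3]1`, which bears C3, C4, C5 and C9, and partner B is `[O:6]=[CH:7]Cc1cccnc1`, which bears O6 and C7. C4 carries the methoxy group, and C3 and C9 are the two carbons bonded to the ring oxygen. C9-C7 and C3-O6 close, and no bond breaks. C5-C4 rises to a double bond, while C9-C5, C4-C3 and C7-O6 drop to single bonds.

The forecaster reasoned that the methoxy group on C4 and the ring oxygen would push electron density mainly toward C3. It reasoned that C3 would then be the most nucleophilic end of the diene. The forecaster argued that O6 would be the nucleophilic end of the carbonyl group, and that C7 would be its electrophilic end. To the forecaster, the new bonds would join ill-suited ends: C3 to O6, and C7 to the less activated C9. It expected a further cost from the loss of the stabilization of the furan ring. It also expected the aldehyde to be a weak partner with no acid to polarize it. The forecaster concluded that these burdens should drive the barrier up. For the geometry, the forecaster reasoned that bond formation at C7 should lead, because the carbonyl group would be electrophilic there. It expected C9-C7 to be the shorter contact at the transition state and C3-O6 the longer one. The forecaster assumed a step close to thermoneutral or mildly endothermic, and it concluded that the transition state would be central.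

The height of the climb comes next. Here the level is ωB97M-V/def2-TZVP//B3LYP-D3(BJ)/def2-SVP in the gas phase, energies are told in electronic energy and a barrier is measured from the separated molecules, save where something else is named. The barrier in electronic energy above the separated molecules in the gas phase, always with the saddle point and the minima on both sides as optimised at B3LYP-D3(BJ)/def2-SVP, comes to 21.0 kcal/mol at B3LYP-D3(BJ)/def2-SVP, 27.7 kcal/mol at B3LYP/6-31G(d), 20.4 kcal/mol at PBE0-D3(BJ)/def2-TZVP, 22.6 kcal/mol at ωB97X-D/def2-SVP and 23.7 kcal/mol at ωB97M-V/def2-TZVP. The blind forecast of 32.0 kcal/mol for the barrier in electronic energy above the separated molecules at ωB97M-V/def2-TZVP//B3LYP-D3(BJ)/def2-SVP in the gas phase came out 8.3 kcal/mol too high. Two continuum media follow. The barrier, counted from the separated molecules, rises by 1.1 kcal/mol on the way from the gas phase into a conductor-like polarizable continuum model of acetonitrile, at B3LYP-D3(BJ)/def2-SVP, in electronic energy. The barrier, counted from the separated molecules, moves by 0.5 kcal/mol on the way from the gas phase into a conductor-like polarizable continuum model of toluene, at B3LYP-D3(BJ)/def2-SVP, in electronic energy: the two values count as about the same. The energy balance of the step is a -5.3 kcal/mol reaction energy at ωB97M-V/def2-TZVP//B3LYP-D3(BJ)/def2-SVP in the gas phase, in electronic energy, between the separate, relaxed molecules of the two sides.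

Among the frontier orbitals of the separate partners stand the HOMO of partner A at -5.9 eV at B3LYP-D3(BJ)/def2-SVP and the LUMO of partner B at -1.0 eV at B3LYP-D3(BJ)/def2-SVP. The gap from the HOMO of partner B to the LUMO of partner A at B3LYP-D3(BJ)/def2-SVP, 7.3 eV, is larger than the gap from the HOMO of partner A to the LUMO of partner B at B3LYP-D3(BJ)/def2-SVP, 4.9 eV.

The saddle point now comes into view. On this exo path the reacting atoms C3, C4, C5, C9, C7 and O6 form a ring of six atoms at the transition state. The path has a single stage. The saddle point carries a single imaginary frequency of 478i cm-1. C9-C7 makes up 58% of the stretching of the two forming bonds in the imaginary mode, and C3-O6 makes up 42% of the stretching of the two forming bonds in the imaginary mode. The new carbon-carbon contact has a C9-C7 distance of 1.83 Å at the transition state. The forecast of 2.08 Å for C9-C7 came out 0.25 Å too long. This bond ends at a C9-C7 distance of 1.57 Å at the product end of the path. The new carbon-oxygen contact has a C3-O6 distance of 2.06 Å at the transition state. The forecast of 2.30 Å for C3-O6 came out 0.24 Å too long. This bond ends at a C3-O6 distance of 1.44 Å at the product end of the path.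

How far have the bonds come? Charges are IAO charges and bond orders are Wiberg bond orders in the IAO basis, at B3LYP-D3(BJ)/def2-SVP. The two new bonds stand at a C9-C7 bond order of 0.62 at the transition state and a C3-O6 bond order of 0.35. The ring of the furan shows a C5-C4 bond order of 1.52, a C9-C5 bond order of 1.18 and a C4-C3 bond order of 1.19. The carbonyl group shows a C7-O6 bond order of 1.33. Between the partners, partner A has given up 0.33 e of charge at the transition state, and partner B has taken up 0.33 e of charge at the transition state. C9-C7 has made 66% of its change in bond order at the transition state, and C3-O6 has made 38% of its change in bond order. The two forming bonds have made 52% of their change in bond order on average, with a synchronicity of 0.73 at the transition state. The blind forecast that the transition state would be central holds: this is a central transition state.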